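`C[c:5]1[n:3][n:4][cH:8][n:6][n:11]1.[CH:2]#[CH:9]`

A methyl group sits on C5 and a hydrogen atom on C8, the two carbon atoms of a six-membered ring that also holds four nitrogen atoms. C5 has N3 and N11 as ring neighbours, C8 has N4 and N6, and the nitrogen atoms stand in two adjacent pairs, N3-N4 and N11-N6. The other reactant is the bare alkyne, with one hydrogen atom each on C2 and C9. The step as drawn is `C[c:5]1[n:3][n:4][cH:8][n:6][n:11]1.[CH:2]#[CH:9]>>C[C@@:5]12[N:3]=[N:4][C@@H:8]([N:6]=[N:11]1)[CH:9]=[CH:2]2`. As drawn, from left to right, this step is a Diels-Alder reaction of an azine with an alkyne.

Two bonds form, C5-C2 and C8-C9, and the two-carbon unit bridges the ring across C5 and C8. In the drawn product, C2-C9 drops to a double bond, N3-N4 and N11-N6 each rise to a double bond, and C5-N3, C5-N11, N4-C8 and N6-C8 each drop to a single bond.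

The saddle point and the minima on both sides were optimised at B3LYP-D3(BJ)/def2-SVP, and every other level in this account is a single point on those geometries. How high is the barrier of this step, and how far does that number differ from level to level? What does the reaction energy come to at each level? The level is B3LYP-D3(BJ)/def2-SVP in the gas phase, the energies are given in electronic energy and a barrier is counted from the separated molecules, unless something else is named.

The shifts come one level at a time. From B3LYP-D3(BJ)/def2-SVP to M06-2X/6-311+G(d,p)//B3LYP-D3(BJ)/def2-SVP the barrier, counted from the separated molecules, rises by 1.8 kcal/mol; both barriers are in electronic energy in the gas phase. For the other single-point level, from B3LYP-D3(BJ)/def2-SVP to M06-2X/def2-TZVP//B3LYP-D3(BJ)/def2-SVP the barrier, counted from the separated molecules, rises by 3.2 kcal/mol; both barriers are in electronic energy in the gas phase.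

The barriers themselves stand in the same order of levels: the barrier in electronic energy above the separated molecules in the gas phase, always with the saddle point and the minima on both sides as optimised at B3LYP-D3(BJ)/def2-SVP, comes to 14.2 kcal/mol at B3LYP-D3(BJ)/def2-SVP, 16.0 kcal/mol at M06-2X/6-311+G(d,p) and 17.4 kcal/mol at M06-2X/def2-TZVP.

Now the reaction energy of the whole step. The calculation gives a reaction energy of -41.8 kcal/mol at B3LYP-D3(BJ)/def2-SVP in the gas phase, in electronic energy, between the separate, relaxed molecules of the two sides. The first single point on these structures brings a reaction energy of -40.3 kcal/mol at M06-2X/6-311+G(d,p)//B3LYP-D3(BJ)/def2-SVP in the gas phase, in electronic energy, between the separate, relaxed molecules of the two sides. Its companion brings a reaction energy of -38.7 kcal/mol at M06-2X/def2-TZVP//B3LYP-D3(BJ)/def2-SVP in the gas phase, in electronic energy, between the separate, relaxed molecules of the two sides.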